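`C[C:4](=O)[OH:8].N[C:1](O)=[CH2:5]`

Groups at the reacting atoms, as drawn: C4 carries a methyl group and a carbonyl oxygen next to its hydroxyl oxygen O8, C1 carries an amino group and a hydroxyl group, and C5 is a methylene end double-bonded to C1: `C[C:4](=O)[OH:8].N[C:1](O)=[CH2:5]>>C[C:4](=O)[C:1](N)(O)[CH2:5][OH:8]`. What changes in this step is this: a carbon-carbon bond forms, a carbon-oxygen bond forms, a carbon-oxygen bond breaks and a carbon-carbon double bond becomes a single bond; the class of this step holds steps that start from two molecules, taken from a public data set and computed anew, that share one pattern of such changes with it. Membership goes by the changing bonds and by which of them share an atom, not by what else the molecules bear; the largest member has 10 non-hydrogen atoms.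

The left molecule is acetic acid, and C4 is its carboxyl carbon. The right molecule is a two-carbon alkene whose heteroatom groups both stand on the same carbon, with hydrogens alone on C5. Two bonds form and one breaks. C4-O8 breaks, and the acid's hydroxyl oxygen moves from the carboxyl carbon to the methylene end, where O8-C5 is the new bond. C4-C1 forms between the carboxyl carbon and the substituted alkene carbon. C1-C5 drops to a single bond. At the saddle point the reacting atoms form a ring of four atoms, running C4, C1, C5, O8. In the open-chain product, C4 is a ketone carbon between the methyl group and C1, C1 is a saturated carbon bearing the amino group, the hydroxyl group, C4 and C5, and C5 is a methylene carbon bearing O8 as a hydroxyl group.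

The geometries come from B3LYP-D3(BJ)/def2-SVP; the barriers, electronic energies in the gas phase, count from the separated molecules. This step's barrier reads 68.8 kcal/mol at B3LYP/def2-SVP and 62.6 kcal/mol at B3LYP-D3(BJ)/def2-SVP, a move by -6.2 kcal/mol. Eight of ten of the 179 steps of its class computed alike show a move between -8.1 kcal/mol and -5.2 kcal/mol, with a median of -6.4 kcal/mol: this step lies inside that span. Take the barrier at B3LYP/def2-SVP of a next step computed alike and add the median of its class; the barrier at B3LYP-D3(BJ)/def2-SVP should lie within 1.7 kcal/mol of that: it held in eight of ten or more of these steps. Two distances for this step: 6.2 kcal/mol between its barriers at B3LYP/def2-SVP and at B3LYP-D3(BJ)/def2-SVP as they stand, 0.2 kcal/mol once the median is added (62.4 kcal/mol): the latter is within the allowance. This step is one of the 179 steps counted.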